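`O=[N+]([O-])[C:3]1=[CH:5][C@@H:1]2O[C@H:6]1[CH:7]=[CH:2]2`

C1-C2 and C6-C7 are the two bonds that have to break as we read `O=[N+]([O-])[C:3]1=[CH:5][C@@H:1]2O[C@H:6]1[CH:7]=[CH:2]2>>O=[N+]([O-])[c:3]1[cH:5][cH:1]o[cH:6]1.[CH:2]#[CH:7]` from left to right. As drawn, from left to right, this step is a retro-Diels-Alder loss of an alkyne from a 7-oxanorbornadiene to a furan.

Let us stay with the drawing for a moment. The oxygen bridges C1 and C6, and these same two carbons hold the bonds we are cutting. C7 and C2 share a double bond, and that pair leaves as the alkyne, so C7-C2 ends as a triple bond. In the ring that stays behind, C1-C5 rises to a double bond, C3-C6 rises to a double bond and C5-C3 drops to a single bond. That ring is the five-membered furan. The nitro group stands on C3. C3 is bonded directly to C6, whereas the path from C3 to C1 runs through C5.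

That leaves us with some open questions. Does the position of the nitro group leave a mark on the two breaking bonds? How far has each of them gone at the saddle point? What happens meanwhile to the bonds that only change their order?

We begin with the geometry. The reactant has C1-C2 measuring 1.55 Å at the reactant end of the path and C6-C7 measuring 1.55 Å. The optimised saddle point, with a single imaginary frequency of 551i cm-1, has 2.29 Å for C1-C2 and 2.02 Å for C6-C7 at the transition state.

Lengths are one measure, and bond orders are another, so we fix our terms here: charges are IAO charges and bond orders are Wiberg bond orders in the IAO basis, at B3LYP-D3(BJ)/def2-SVP. The bond order of C1-C2 at the transition state, 0.33, is smaller than that of C6-C7, 0.45. C1-C2 has made 65% of its change in bond order at the transition state, and C6-C7 has made 53% of its change in bond order. How is the motion across the saddle point shared between these two bonds? C1-C2 makes up 39% of the stretching of the two breaking bonds in the imaginary mode, and C6-C7 makes up 61% of the stretching of the two breaking bonds in the imaginary mode.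

Now we turn to the departing pair, where the calculation finds C7-C2 with a bond order of 2.48 at the transition state. Around the ring we see C1-C5 with a bond order of 1.36, C3-C6 with a bond order of 1.23 and C5-C3 with a bond order of 1.45.

Where between reactant and products does this structure lie? The transition state is central. Does anything interrupt the way there? The path has a single stage.

Only now do we ask how high the climb is. Unless something else is named, an energy here is an electronic energy at ωB97M-V/def2-TZVP on geometries from B3LYP-D3(BJ)/def2-SVP in the gas phase, and a barrier is counted from the minimum at the reactant end of the path. With the saddle point and the minima on both sides kept as optimised at B3LYP-D3(BJ)/def2-SVP, the barrier in electronic energy above the minimum at the reactant end of the path in the gas phase comes to 35.5 kcal/mol at B3LYP-D3(BJ)/def2-SVP, 37.5 kcal/mol at B3LYP-D3(BJ)/6-31G(d), 37.0 kcal/mol at M06-2X/def2-TZVP, 41.1 kcal/mol at PBE0-D3(BJ)/def2-SVP and 40.8 kcal/mol at ωB97M-V/def2-TZVP.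

Where does the step end? Our two products close the path with a reaction energy in electronic energy between the minima at the two ends of the path at ωB97M-V/def2-TZVP//B3LYP-D3(BJ)/def2-SVP in the gas phase that comes to 12.4 kcal/mol.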